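Let us start with what is on the board. The diene is `Br/[CH:2]=[CH:3]/[CH:6]=[CH2:8]`, and its partner is the aldehyde `COc1ccccc1[CH:1]=[O:7]`. Bromine sits on C2, at one end of the four-carbon chain. The other end, C8, is a bare methylene terminus, and C3 and C6 stand between them. The aldehyde carbon C1 carries a benzene ring, and that ring has a methoxy group on the ring carbon next door. C1 is doubly bonded to O7, which bears no substituent at all.

What has to happen here? The carbon-oxygen double bond of the aldehyde adds across the two ends of the diene, and a ring of six atoms closes. C1 and O7 can meet C2 and C8 in two ways. One way is the reaction as we draw it here, `Br/[CH:2]=[CH:3]/[CH:6]=[CH2:8].COc1ccccc1[CH:1]=[O:7]>>COc1ccccc1[C@H:1]1[CH2:8][CH:6]=[CH:3][C@@H:2](Br)[O:7]1`. In this pairing C8-C1 and C2-O7 form, and O7 ends up in the ring between C1 and C2. We call these the meta paths. The other way leads to `COc1ccccc1[C@H:1]1[O:7][CH2:8][CH:6]=[CH:3][C@@H:2]1Br`. In that pairing C2-C1 and C8-O7 form, and C1 and C2 end up as ring neighbours. We call these the ortho paths. Whichever pairing we take, C6-C3 rises to a double bond, and C8-C6, C3-C2 and C1-O7 each drop to a single bond.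

Each pairing comes in an endo and an exo form, and that gives us four paths from the same two molecules. Within a pairing the same bonds form, and the two products differ at one stereocentre. We can write the remaining two as `COc1ccccc1[C@@H]1CC=C[C@@H](Br)O1` and `COc1ccccc1[C@H]1OCC=C[C@H]1Br`.

From these structures alone, what should the order of the four barriers be? The forecaster reasoned that C1 would be the electron-poor end of the carbonyl and would seek the richer diene terminus. It reasoned that bromine on C2 would enrich the remote end C8 by lone-pair donation, which would favour C8-C1 and the meta paths. The forecaster thought that the ortho paths would suffer from bringing C2 and its bromine up to C1, the carbon holding the aryl group. The forecaster judged that exo would come cheaper than endo in both pairings, given the size of that aryl group. The forecaster expected that the barriers would rise from exo meta through endo meta and exo ortho to endo ortho.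

The setting, unless another is named: electronic energy, ωB97M-V/def2-TZVP//B3LYP-D3(BJ)/def2-SVP, the gas phase, with a barrier measured from the separated molecules. The blind forecast that the barriers would rise in the order the exo meta path, the endo meta path, the exo ortho path and the endo ortho path does not hold: in rising order of the barrier in electronic energy above the separated molecules at ωB97M-V/def2-TZVP//B3LYP-D3(BJ)/def2-SVP in the gas phase: the endo meta path, 23.6 kcal/mol; the endo ortho path, 25.7 kcal/mol, and the exo meta path, 26.0 kcal/mol, about the same; the exo ortho path, 27.4 kcal/mol.

Let us set the two endo paths side by side. In the calculation, the barrier in electronic energy above the separated molecules at ωB97M-V/def2-TZVP//B3LYP-D3(BJ)/def2-SVP in the gas phase of the endo ortho path lies 2.1 kcal/mol above that of the endo meta path. The endo meta path is favoured over the endo ortho path, of the paths computed. Turning to the exo forms, the barrier in electronic energy above the separated molecules at ωB97M-V/def2-TZVP//B3LYP-D3(BJ)/def2-SVP in the gas phase of the exo meta path lies 2.4 kcal/mol above that of the endo meta path. And in the calculation, the barrier in electronic energy above the separated molecules at ωB97M-V/def2-TZVP//B3LYP-D3(BJ)/def2-SVP in the gas phase of the exo ortho path lies 3.8 kcal/mol above that of the endo meta path.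

What do the four saddle points have in common, and where do they part? The six reacting atoms form a ring in all of them, two of them endo and two exo. Bond orders are Wiberg bond orders in the IAO basis and charges are IAO charges, at B3LYP-D3(BJ)/def2-SVP. The transition state is central in all four paths.

Now we take the forming bonds one path at a time. Here, C8-C1 has made 49% of its change in bond order at the transition state of the endo meta path, and C2-O7 has made 36% of its change in bond order. For the exo partner, C8-C1 has made 46% of its change in bond order at the transition state of the exo meta path, and C2-O7 has made 38% of its change in bond order. In the ortho pairing the new bonds carry other labels: C2-C1 has made 39% of its change in bond order at the transition state of the endo ortho path, and C8-O7 has made 50% of its change in bond order. Its exo partner has the same two bonds: C2-C1 has made 36% of its change in bond order at the transition state of the exo ortho path, and C8-O7 has made 51% of its change in bond order.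

The atom to compare across all four is O7, which takes a new carbon neighbour in every path. The meta pairing shows a charge of -0.45 e on O7 at the transition state of the endo meta path and a charge of -0.43 e on O7 at the transition state of the exo meta path. The ortho pairing shows a charge of -0.41 e on O7 at the transition state of the endo ortho path and a charge of -0.40 e on O7 at the transition state of the exo ortho path.

Does the charge on O7 go along with the barrier here?

Among the four paths, in every pair that differs in both, the lower barrier in electronic energy above the separated molecules at ωB97M-V/def2-TZVP//B3LYP-D3(BJ)/def2-SVP in the gas phase goes with the more negative charge on O7 at the transition state; in two further pairs the barrier differs though that charge does not.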